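`C[C:6]([CH:2]=[CH2:5])=[CH2:1].O=C/[CH:7]=[CH:8]/C(F)(F)F>>C[C:6]1=[CH:2][CH2:5][C@H:7](C=O)[C@@H:8](C(F)(F)F)[CH2:1]1`

`CO[C:6]([CH:2]=[CH2:5])=[CH2:1].O=C/[CH:7]=[CH:8]/C(F)(F)F>>CO[C:6]1=[CH:2][CH2:5][C@@H:7](C=O)[C@H:8](C(F)(F)F)[CH2:1]1`

The two reactions drawn here belong to one class: read from left to right, each is a Diels-Alder reaction.

The methyl member and the methoxy member share one dienophile: a four-carbon aldehyde with a trans double bond C7-C8, a formyl group on C7 and a trifluoromethyl group on C8. They also share the diene skeleton, four carbons in a row, C1, C6, C2 and C5, with double bonds C6-C1 and C5-C2 at the two ends. The bond work is the same in both. Two new bonds form, C5-C7 and C1-C8, and these close a six-membered ring. Nothing comes off either molecule. C6-C1, C5-C2 and C7-C8 each drop to a single bond, and C2-C6 rises to a double bond. The one change is the group on C6: a methyl group in the methyl member, and a methoxy group, joined through its oxygen, in the methoxy member. C6 is an inner carbon of the diene. It takes no new bond to the dienophile, and it stands right next to C1, which does. Each product is a cyclohexene that keeps the changed group on C6, a carbon of the ring double bond, with the formyl group on C7 and the trifluoromethyl group on C8.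

Each structure is the one optimised in the gas phase, and the solvent model is laid on it by a single point; a gap is called only where it is larger than 1.0 kcal/mol; all barriers here are electronic energies from one level, B3LYP-D3(BJ)/def2-SVP; a barrier means, for both members, the height above the separated molecules. Each member's transition state is the exo one; the endo paths are not compared here.

In the gas phase one finds a barrier of 5.2 kcal/mol for the methyl member and of 4.2 kcal/mol for the methoxy member: the two lie 1.0 kcal/mol apart, too close to call.

In a conductor-like polarizable continuum model of toluene the calculation gives 5.7 kcal/mol for the methyl member and 4.6 kcal/mol for the methoxy member; between the two lies a gap of 1.1 kcal/mol, the methoxy member being the lower.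

The barriers move by +0.5 kcal/mol for the methyl member and by +0.4 kcal/mol for the methoxy member between the gas phase and the conductor-like model of toluene; the methoxy member's barrier less the methyl member's makes a gap of -1.0 kcal/mol before the change and of -1.1 kcal/mol after, a move of 0.1 kcal/mol.

For the 3,493 pairs counted in this class, which 3,736 reactions make up, a barrier's move has a median size of 0.4 kcal/mol, a gap's move one of 0.2 kcal/mol, and eight of ten gaps move by no more than 0.5 kcal/mol; where the gap is called in the gas phase, in 2,041 pairs, the order holds in the conductor-like model of toluene in 1,891, turns in none and is too close to call in 150; this pair is one of those counted.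

As for a further pair of this class, the gap in the gas phase carries over to the conductor-like model of toluene as it is, within 0.5 kcal/mol in eight cases of ten; the barriers themselves move at least twice as far: 0.4 kcal/mol in the median against 0.2 kcal/mol; what is counted is how the change of medium carries through a pair, not the error of the continuum model.

The gap of this pair moves by 0.1 kcal/mol, which lies within the 0.5 kcal/mol of eight in ten; in the gas phase the two are too close to call; in the conductor-like model of toluene the methoxy member has the lower barrier.

How often such an estimate holds was counted on some computed cases of the class; for further cases it may hold less often.

The gas-phase barriers are better taken from ωB97M-V/def2-TZVP, which on the same geometries gives 13.5 kcal/mol for the methyl member and 13.5 kcal/mol for the methoxy member. In toluene, by the same solvent shifts as above, they become 14.0 kcal/mol for the methyl member and 13.9 kcal/mol for the methoxy member, so there the two barriers are too close to rank.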